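`CC(=O)[CH:9]=[N+:6]=[N-:5].FC(F)(F)[C:4]#[N:1]`

The bonds that have to be made and broken among C9, N6, N5, N1 and C4 are read from the labelled reaction `CC(=O)[CH:9]=[N+:6]=[N-:5].FC(F)(F)[C:4]#[N:1]>>CC(=O)[C@H:9]1[N:6]=[N:5][N:1]=[C:4]1C(F)(F)F`. The step drawn here, read from left to right, is a 1,3-dipolar cycloaddition of a diazo compound to a nitrile. The diazo compound `CC(=O)[CH:9]=[N+:6]=[N-:5]` contains a three-atom chain of C9, N6 and N5. C9 carries one hydrogen and an acetyl group, whose carbonyl carbon is bonded directly to C9 and bears a methyl group. As drawn, C9 is double-bonded to N6 and N6 is double-bonded to N5; N6 carries a formal positive charge, N5 a formal negative charge. N5 is the terminal atom of the chain and has no other neighbour. The nitrile `[N:1]#[C:4]C(F)(F)F` has a triple bond between C4 and N1. C4 bears a trifluoromethyl group, and N1 is terminal. Two bonds form, each joining one molecule to the other: C9-C4 links the carbon end of the chain to the nitrile carbon, and N5-N1 links the nitrogen end of the chain to the nitrile nitrogen. No bond breaks. C9-N6 drops to a single bond, and C4-N1, drawn triple in the nitrile, is drawn double in the product. The product `CC(=O)[C@H:9]1[N:6]=[N:5][N:1]=[C:4]1C(F)(F)F` is a neutral five-membered ring of two carbons and three adjacent nitrogens, closed by the two new bonds. C9 now bears hydrogen, the acetyl group, N6 and C4, and is drawn as a stereocentre; C4 bears the trifluoromethyl group. Geometries from B3LYP-D3(BJ)/def2-SVP; on them electronic energies in the gas phase, barriers from the separated molecules. The barrier of this step: 13.6 kcal/mol at B3LYP-D3(BJ)/def2-SVP; 17.2 kcal/mol at ωB97M-V/def2-TZVP; the move, +3.6 kcal/mol. The 51 steps of its class computed alike show +3.6 kcal/mol in the median for that change, eight of ten between +2.9 kcal/mol and +7.6 kcal/mol: this step lies inside that span. A next step of this class computed alike: its barrier at B3LYP-D3(BJ)/def2-SVP plus the class's median, give or take 4.0 kcal/mol, is what to expect at ωB97M-V/def2-TZVP: it held in eight of ten or more of these steps. For this step the sum is 17.2 kcal/mol and the barrier at ωB97M-V/def2-TZVP 17.2 kcal/mol: 0.0 kcal/mol apart, within the allowance; without the median added the miss is 3.6 kcal/mol; this step is one of the 51 steps counted.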